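What happens in `Cl[C:9]#[N+:2][O-:8].FC(F)(F)/[N:6]=[CH:7]/c1ccccc1>>FC(F)(F)[N:6]1[C:9](Cl)=[N:2][O:8][C@@H:7]1c1ccccc1`, and how high is the climb?

Start with the frontier orbitals of the two molecules. Partner A is `[O-:8][N+:2]#[C:9]Cl`, which bears N2, O8 and C9, and partner B is `FC(F)(F)/[N:6]=[CH:7]/c1ccccc1`, which bears N6 and C7. Partner A has the HOMO of partner A at -7.2 eV at B3LYP-D3(BJ)/def2-SVP, along with the LUMO of partner A at -0.4 eV at B3LYP-D3(BJ)/def2-SVP. Partner B has the HOMO of partner B at -7.4 eV at B3LYP-D3(BJ)/def2-SVP, along with the LUMO of partner B at -2.2 eV at B3LYP-D3(BJ)/def2-SVP. Which filled orbital lies nearer to the empty orbital of the other molecule? The gap from the HOMO of partner B to the LUMO of partner A at B3LYP-D3(BJ)/def2-SVP, 7.0 eV, is larger than the gap from the HOMO of partner A to the LUMO of partner B at B3LYP-D3(BJ)/def2-SVP, 5.0 eV.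

Now name the step and read the drawing.

As drawn, from left to right, this step is a 1,3-dipolar cycloaddition of a nitrile oxide to an imine.

C9 carries chlorine and is triply bonded to N2, which is joined to O8. N2 bears the formal positive charge and O8 the formal negative one. In the other molecule, N6 carries the trifluoromethyl group and is doubly bonded to C7, which carries a hydrogen and the phenyl ring. Two bonds form, C9-N6 and O8-C7. The first links the carbon bearing chlorine to the nitrogen bearing the trifluoromethyl group, and the second links the oxygen to the carbon bearing the phenyl ring. C9-N2 drops to a double bond, and N6-C7 drops to a single bond. The product is a five-membered ring of N6, C9, N2, O8 and C7.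

Three questions are open now. How long are the new bonds at the top of the path? How far has each of them come there? And where between the two ends of the path does that point lie?

For the lengths, take the optimised structure, where the reacting atoms form a ring of five atoms: it has 2.06 Å for C9-N6 and 2.34 Å for O8-C7 at the transition state. To follow the bonds further we need a measure of their change, and by bond order is meant the Wiberg bond order in the IAO basis, by charge the IAO charge, at B3LYP-D3(BJ)/def2-SVP. On that measure, C9-N6 stands at 29% of its change in bond order at the transition state, and O8-C7 stands at 20% of its change in bond order. The bonds already present in the partners appear as C9-N2 with a bond order of 2.04, N6-C7 with a bond order of 1.55 and O8-N2 with a bond order of 1.37. Do the two new bonds keep pace with each other? The calculation reports a synchronicity of 0.83 at the transition state. As for the place on the path, the saddle point is early.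

Only now comes the energy. Note the convention: unless something else is named, an energy here is an enthalpy at ωB97M-V/def2-TZVP on geometries from B3LYP-D3(BJ)/def2-SVP in the gas phase, and a barrier is counted from the complex of the two partners. The step has a 12.8 kcal/mol barrier in enthalpy above the complex of the two partners at ωB97M-V/def2-TZVP//B3LYP-D3(BJ)/def2-SVP in the gas phase. And where does it end? The calculation closes the path with a reaction energy in enthalpy between the minima at the two ends of the path at ωB97M-V/def2-TZVP//B3LYP-D3(BJ)/def2-SVP in the gas phase that comes to -39.4 kcal/mol.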